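Groups at the reacting atoms, read straight off the drawing: `CC1N[C:3](C)(C)[C:2]1=O.[OH2:5]>>CC(N[CH:3](C)C)[C:2](=O)[OH:5]`. A class here gathers steps in which the same bonds change; in this step a carbon-hydrogen bond forms, a carbon-oxygen bond forms, a carbon-carbon bond breaks and a hydrogen-oxygen bond breaks; its fellow members are steps that start from two molecules, from a public data set, recomputed here. The class takes in which changing bonds share an atom and leaves out all else in a structure; in size the members go up to 10 non-hydrogen atoms.

C3 carries two methyl groups and is bonded to the ring nitrogen, which has a hydrogen of its own. C2, next to it, is a ketone carbon with a double bond to oxygen. These atoms belong to a saturated ring of four atoms: C2, C3, the nitrogen, and a carbon bearing one methyl group and one hydrogen, which closes the ring back to C2. The partner is water, where O5 holds H5 and one further hydrogen. The C3-C2 bond is a bond of the ring, and it breaks. The O5-H5 bond of the water breaks in the same step. The C2-O5 bond forms and the C3-H5 bond forms, and at the saddle point C2, C3, H5 and O5 make up a ring of four atoms. The product is an open chain. C2 now bears O5 as a hydroxyl group beside its carbonyl oxygen, which makes it a carboxylic acid carbon. C3 now bears the former H5 beside its two methyl groups, an isopropyl group on the nitrogen.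

Geometries from B3LYP-D3(BJ)/def2-SVP; on them electronic energies in the gas phase, barriers from the separated molecules. -3.7 kcal/mol: by so much this step's barrier moves from B3LYP/def2-SVP, 50.6 kcal/mol, to B3LYP-D3(BJ)/def2-SVP, 46.9 kcal/mol. Eight of ten of the 69 steps of its class computed alike show a move between -5.2 kcal/mol and -3.4 kcal/mol, with a median of -4.2 kcal/mol: this step lies inside that span. For a next step of this class computed alike, add the class's median to its barrier at B3LYP/def2-SVP and allow 1.0 kcal/mol either way for the barrier at B3LYP-D3(BJ)/def2-SVP: it held in eight of ten or more of these steps. For this step the sum of 50.6 kcal/mol and the median is 46.4 kcal/mol; the barrier at B3LYP-D3(BJ)/def2-SVP is 46.9 kcal/mol, 0.5 kcal/mol away, within the allowance; without the median the distance is 3.7 kcal/mol. This step belongs to the 69 steps counted.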